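`[CH3:8][OH:3].CC(C)(c1cccc(F)c1)[CH:2]=[O:7]`

Let us start with what stands on the board. On one side we have an alcohol: C8 carries O3, O3 carries H3, and H8 is one of the hydrogens on C8. On the other side C2 is the carbon of an aldehyde, doubly bonded to O7, and next to C2 sits a quaternary carbon with two methyl groups and a fluorophenyl ring. The reaction as drawn is `[CH3:8][OH:3].CC(C)(c1cccc(F)c1)[CH:2]=[O:7]>>[CH2:8]=[O:3].CC(C)(c1cccc(F)c1)[CH2:2][OH:7]`. As drawn, from left to right, this step is an uncatalysed transfer of two hydrogens from an alcohol to a carbonyl group.

We can read the bond changes off the drawing. H8 leaves C8 and forms a new bond to C2. H3 leaves O3 and forms a new bond to O7. C8-O3 rises to a double bond, and C2-O7 drops to a single bond.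

Now we ask what one would expect from these structures. The forecaster reasoned that only the hydroxyl hydrogen would activate the carbonyl. The forecaster argued that O7 would have to accept a proton while C2 would accept a hydride-like hydrogen in the same event. It reasoned that the barrier would come from breaking a strong carbon-hydrogen bond and from partial charge separation in a cyclic arrangement. The forecaster reasoned that oxidising the alcohol would cost a bit more than reducing the aldehyde would gain. The transition state should therefore sit near the middle of the path. The forecaster expected H8-C8 to lengthen noticeably before H8-C2 shortened. The forecaster reasoned that the proton and hydride motions would be coupled in one cyclic transition state, and that a single concerted stage would be seen.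

Now the calculation. What follows is electronic energy at B3LYP-D3(BJ)/def2-SVP in the gas phase wherever nothing else is named, with each barrier counted from the complex of the two partners. By bond order is meant the Wiberg bond order in the IAO basis, by charge the IAO charge.

We walk along the path from the reactant end, and we put H8-C2 and H3-O7 on the board. At 3% of the stretch of the path in which the bonds change the electronic energy at B3LYP-D3(BJ)/def2-SVP in the gas phase is 11.4 kcal/mol above the complex of the two partners, with H8-C2 at 1.92 Å (bond order 0.05), H3-O7 at 1.64 Å (0.10), H8-C8 at 1.11 Å (0.90), O3-H3 at 0.98 Å (0.77).

Where does the transition state lie on this path? The transition state comes at 49% of the stretch of the path in which the bonds change. The climb to that saddle point comes out as a 31.9 kcal/mol barrier in electronic energy above the complex of the two partners at B3LYP-D3(BJ)/def2-SVP in the gas phase. Right beside it we write a 36.9 kcal/mol barrier in electronic energy above the complex of the two partners at ωB97M-V/def2-TZVP//B3LYP-D3(BJ)/def2-SVP in the gas phase. On the height of the climb, the blind forecast of 42.0 kcal/mol for the barrier in electronic energy above the complex of the two partners at B3LYP-D3(BJ)/def2-SVP in the gas phase came out 10.1 kcal/mol too high. The blind forecast that the transition state would be central holds: judged by how far the bond changes have come, the transition state is central.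

Do H3-O7 and H8-C2 change one after the other, or as a pair? Along the path H3-O7 and H8-C2 change together. Looking at the whole profile of bond change, the blind forecast that the path would run in one stage holds: along the path the bonds change in one stage. As to H8 between C8 and C2, the forecast that H8-C8 would change before H8-C2 along the path stays open: the calculation does not settle it.

Then we look again at H8-C8 and O3-H3. At 73% of the stretch of the path in which the bonds change the electronic energy at B3LYP-D3(BJ)/def2-SVP in the gas phase is 21.3 kcal/mol above the complex of the two partners, with H8-C2 at 1.12 Å (bond order 0.81), H3-O7 at 0.99 Å (0.72), H8-C8 at 1.68 Å (0.12), O3-H3 at 1.51 Å (0.15).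

At 73% of that stretch the path is not yet at its end: the energy there lies 13.2 kcal/mol above the minimum at the product end of the path. The calculation gives an 8.1 kcal/mol reaction energy in electronic energy between the minima at the two ends of the path at B3LYP-D3(BJ)/def2-SVP in the gas phase.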